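`C[Si:9](C)(C)[C:1](c1c(F)c(F)c(F)c(F)c1F)=[O:3]`

Three groups sit on the reacting carbon C1 in the reaction `C[Si:9](C)(C)[C:1](c1c(F)c(F)c(F)c(F)c1F)=[O:3]>>C[Si:9](C)(C)[O:3][C:1]c1c(F)c(F)c(F)c(F)c1F`: the doubly bonded oxygen O3, the silicon Si9 and a pentafluorophenyl ring. Si9 carries three methyl groups, and C1 is its fourth substituent. The ring has six carbons: one is bonded to C1, and each of the other five bears a fluorine atom. Two of those fluorine atoms therefore stand on the ring carbons flanking the point of attachment. O3 is bonded to C1 alone. No hydrogen stands on C1, O3 or Si9, and no atom of the reactant is drawn with a formal charge. The step drawn here, read from left to right, is a 1,2-shift of silicon from carbon to oxygen in an acylsilane. Three bonds between the labelled atoms change in this step. The Si9-C1 bond breaks. A new Si9-O3 bond forms. The C1-O3 double bond drops to a single bond. The three methyl groups remain on Si9, the ring remains on C1, and the drawing shows no change within the ring or at any of its five carbon-fluorine bonds. Si9 has four bonds on each side of the arrow, with O3 now in the place that C1 held. In the product, O3 bears two single bonds, one to Si9 and one to C1, and is the oxygen of a trimethylsilyloxy group. C1 now bears only that oxygen and the ring: it has two substituents and no hydrogen, and it is drawn as a neutral carbene carbon.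

Both barriers are electronic energies in the gas phase, counted from the reactant at its lowest located minimum, on geometries from B3LYP-D3(BJ)/def2-SVP. This step's barrier is 30.2 kcal/mol at M06-2X/def2-TZVP and 29.9 kcal/mol at ωB97M-V/def2-TZVP: it moves by -0.3 kcal/mol. Over 41 steps of the class, computed alike, that change has a median of -0.2 kcal/mol; its middle eight tenths run from -0.5 kcal/mol to 0.0 kcal/mol: this step lies inside that span. A small median move, -0.2 kcal/mol: what counts on a next step of this class computed alike is the allowance, 0.3 kcal/mol around the barrier at M06-2X/def2-TZVP with the median added: it held in eight of ten or more of these steps. On this step itself 30.2 kcal/mol with the median added gives 30.0 kcal/mol, 0.1 kcal/mol from the 29.9 kcal/mol at ωB97M-V/def2-TZVP: within that allowance; without the median added the miss is 0.3 kcal/mol; this step is one of the 41 steps counted.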